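`N#Cc1cccc([C:2]2=[CH:4][CH2:8][CH2:5]2)c1>>N#Cc1cccc([C:2]([CH:4]=[CH2:8])=[CH2:5])c1`

`COc1ccccc1[C:2]1=[CH:4][CH2:8][CH2:5]1>>COc1ccccc1[C:2]([CH:4]=[CH2:8])=[CH2:5]`

The two reactions drawn here belong to one class: read from left to right, each is an electrocyclic ring opening of a cyclobutene.

One thing differs between the two structures: the substituent on the benzene ring attached to C2. The 3-cyanophenyl member has a cyano group meta to the ring carbon bonded to C2; the 2-methoxyphenyl member has a methoxy group ortho to that carbon. Everything else is identical. Each reactant is an aryl-substituted cyclobutene: a four-membered carbon ring holding one double bond. Going round the ring, C2 carries the aryl group and is double-bonded to C4, C4 is bonded to C8, C8 is bonded to C5, and C5 is bonded back to C2. C8 and C5 are both methylene carbons. In both reactions C8-C5 breaks. C4-C2 drops to a single bond, C8-C4 rises to a double bond, and C2-C5 rises to a double bond. The aryl group sits directly on C2, an atom with two ring bonds that change order, and one bond away from C5, an end of the breaking bond. The cyano and methoxy groups stand on the benzene ring, off the reacting atoms. Each product is an open-chain conjugated diene with the aryl group on C2, an inner carbon, and with C5 and C8 as its two methylene ends.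

Both media use one set of geometries, optimised in the gas phase; at 1.0 kcal/mol or less a gap counts as too close to call; for either member a barrier is the height above the reactant at its lowest located minimum; every barrier below is an electronic energy at B3LYP-D3(BJ)/def2-SVP. In the gas phase the barrier is 35.4 kcal/mol for the 3-cyanophenyl member and 36.8 kcal/mol for the 2-methoxyphenyl member: the 3-cyanophenyl member has the lower barrier, by 1.4 kcal/mol. In a conductor-like polarizable continuum model of toluene one finds a barrier of 35.4 kcal/mol for the 3-cyanophenyl member and of 36.7 kcal/mol for the 2-methoxyphenyl member: the 3-cyanophenyl member has the lower barrier, by 1.3 kcal/mol. Going from the gas phase to the conductor-like model of toluene, the barrier of the 3-cyanophenyl member moves by 0.0 kcal/mol, that of the 2-methoxyphenyl member by -0.1 kcal/mol; the gap, the 2-methoxyphenyl member's barrier less the 3-cyanophenyl member's, goes from +1.4 kcal/mol to +1.3 kcal/mol: a move of 0.1 kcal/mol. For the 177 pairs counted in this class, which 120 reactions make up, 0.1 kcal/mol is the median size of a barrier's move and 0.1 kcal/mol that of a gap's; eight of ten gaps move by 0.2 kcal/mol or less; the order that is called in the gas phase, in 110 pairs, stands in the conductor-like model of toluene in 108, is turned round in none and is too close to call in 2; this pair is one of those counted. Should a further pair of this class come up, the gap in the conductor-like model of toluene is estimated as the gap in the gas phase, plus or minus 0.2 kcal/mol in eight cases of ten; a barrier's own median move, 0.1 kcal/mol, does not exceed a gap's 0.1 kcal/mol; how true the continuum model is lies outside these numbers. The gap of this pair moves by 0.1 kcal/mol, which lies within the 0.2 kcal/mol that covers eight cases of ten; the 3-cyanophenyl member has the lower barrier in the gas phase and in the conductor-like model of toluene alike: the order holds.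

How often such an estimate holds was counted on some computed cases of the class; for further cases it may hold less often.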